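How high is the barrier of this step, and where do the two moving hydrogens stand at the transition state?

Let us begin with what the forecaster could see, and what not. It saw the drawn structures and the list of bonds that change, and it saw no number from any calculation. Here is the reaction as it lay before it: `C[C@@](Oc1ccccc1)([N@@H+:3](Cc1cc2ccccc2[nH]1)[C@H]1CCCC[C@H]1NC(=O)c1ccccc1)[O-:5].c1ccc[nH:6][c:2]1=[O:7]>>c1(C(=O)N[C@@H]2CCCC[C@@H]2[N:3]([C@@](Oc2ccccc2)([OH:5])C)Cc2cc3ccccc3[nH]2)ccccc1.[n:6]1cccc[c:2]1[OH:7]`.

Read the left side slowly. In the substrate, O5 and N3 are bonded to one carbon, and that carbon also bears a methyl group and a phenoxy group. O5 carries a formal negative charge. N3 carries a formal positive charge and H3, along with a methylene group joined to an indole ring and a cyclohexane ring that bears a benzamide group. The pyridone is a six-membered ring with H6 on N6, and C2, next to N6, carries O7. Two bonds form, O5-H6 and H3-O7, and two break, N3-H3 and N6-H6.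

The drawing shows a proton relay through 2-pyridone which converts a zwitterionic tetrahedral adduct into the neutral one.

Now follow the forecaster's thoughts. The forecaster reasoned that the charge-separated reactants should be very high in energy in the gas phase. It expected the barrier to be mainly the cost of compressing the two contacts between the partners. The forecaster argued that the pull of O5 should stretch N6-H6 in the reactants. It pictured H6 slightly closer to O5 than to N6, in a short contact between the two. The forecaster reasoned that an oxygen-hydrogen bond should be intrinsically shorter and that the pull of O5 should be strong.

With those thoughts on the table, we can open the calculation.

Both geometries and energies were computed with OrbMol v2, a neural network potential.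

Barriers count from the starting minimum, as gas-phase electronic energy; in that minimum the molecules lie together as one complex.

Take the energy before anything else. The step has a 4.4 kcal/mol barrier, and the blind forecast of 2.5 kcal/mol for the barrier came out 1.9 kcal/mol too low. For the step as a whole the calculation yields a -4.4 kcal/mol reaction energy between the path's two minima, the products lying together as one complex. Just one starting conformer and arrangement of the partners was followed.

Now let us set the pictures side by side, beginning with the two outer ones. The reactants have an N3-H3 distance of 1.05 Å at the start of the path and N6-H6 at 1.05 Å at the path's start. The products have an O5-H6 distance of 0.99 Å at the product end of the path and H3-O7 at 0.99 Å in the path's last minimum.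

Between those two pictures stands the saddle point, and we take up H3 here. The computed structure shows an N3-H3 length of 1.11 Å at the saddle and H3-O7 at 1.46 Å at the transition state.

The Wiberg bond orders come from GFN2-xTB. Around H3 we find N3-H3 with a bond order of 0.67 at the transition state and H3-O7 with a bond order of 0.21. Around H6 we find O5-H6 with a bond order of 0.50 and N6-H6 with a bond order of 0.37. The carbon-oxygen bond of the pyridone appears as O7-C2 with a bond order of 1.36.

That leaves the two distances around H6, and we take them one at a time. The saddle point places this hydrogen with an O5-H6 separation of 1.17 Å at the saddle, and the forecast of 1.20 Å for O5-H6 turned out 0.03 Å too long. On the pyridone side there is N6-H6 at 1.34 Å at the saddle. The forecast of 1.27 Å for N6-H6 came out 0.07 Å too short. The potential was fitted to ωB97M-V with def2-TZVPD. One shift fitted to DFT on similar steps lowered the energy of the saddle point by three tenths of a kcal/mol. Zero-point energy is not part of the electronic energies, and a hydrogen moves in this step.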